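How high is the barrier here, and what does the ring do on its way over it? Start with the drawing.

`Nc1cc2c(=O)c(C(=O)O)c[nH]c2cc1[N:2]1[CH2:4][CH2:6][N:3](c2nc3ccccc3o2)[CH2:1][CH2:5]1`

The structures and energies rest on a neural network potential, OrbMol v2.

Reading from the left end of the drawing, there is a benzene ring fused to a second ring. That second ring holds a ketone, a carboxylic acid on the carbon beside the ketone, and a nitrogen bearing a hydrogen. The benzene ring carries an amino group, and on the neighbouring carbon sits N2. From N2 the moving part runs N2-C4-C6-N3-C1-C5, and a bond from C5 back to N2 closes the ring. All four ring carbons are methylene groups, paired as the two bridges C4-C6 and C1-C5, with a nitrogen at each end of both bridges.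

What happens here is a piperazine ring passing out of its chair.

Each ring nitrogen holds one outside group. N2 has the fused core just described. N3 has a benzoxazole, attached through the carbon that lies between the oxygen and the nitrogen of its five-membered ring.

The drawing leaves several things open. Which shape waits on the far side of the saddle? Does either nitrogen flatten on the way up, and do N2 and N3 go the same way? Does the step end above or below where it began, and how tall is the return trip?

A chair lies at the start and a twist-boat at the end. The total of the bond angles around N2 is about 345° in the chair, 341° at the top and about 340° in the twist-boat. At the top the angle sum at N3 comes to 360°; it is about 350° in the chair and about 355° in the twist-boat.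

Values are gas-phase electronic energy, counted from the first minimum.

The ring faces a climb of 4.7 kcal/mol to the saddle point.

A single initial conformer lies behind the barrier.

The step ends 1.6 kcal/mol below its start.

The potential imitates ωB97M-V in def2-TZVPD.

That leaves a barrier of 6.3 kcal/mol for the way back.

Other ways out of this chair, and the other chair, were not computed.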